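`N#C[C:2]#[N+:1][O-:3].C[C:6](C)=[CH:9]C#N`

Groups at the reacting atoms, as drawn: a cyano group on C2, two methyl groups on C6, and a cyano group and one hydrogen on C9: `N#C[C:2]#[N+:1][O-:3].C[C:6](C)=[CH:9]C#N>>C[C:6]1(C)[C:2](C#N)=[N:1][O:3][C@H:9]1C#N`.

The step drawn here, read from left to right, is a 1,3-dipolar cycloaddition of a nitrile oxide to an alkene.

In the nitrile oxide, C2 is triple-bonded to N1, N1 has the formal plus charge, and O3, bonded to N1, has the formal minus charge. The alkene's double bond is C6-C9, with three substituents on its two carbons. Two bonds form: C2-C6 joins the carbon end of the nitrile oxide to the dimethyl carbon of the alkene, and O3-C9 joins the oxygen end to the alkene carbon with the cyano group. C6-C9 drops to a single bond, and C2-N1 goes from triple to double. The product has neither formal charge and is a five-membered ring of C6, C2, N1, O3 and C9. C9 is a stereocentre there, drawn with one configuration.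

The structures are the gas-phase ones throughout, and a solvent model is laid on them in single-point calculations; barriers are told in electronic energy, at B3LYP-D3(BJ)/def2-SVP; as its zero a barrier has the separated molecules. For this step the calculation gives a barrier of 13.5 kcal/mol in the gas phase and of 14.7 kcal/mol in a conductor-like polarizable continuum model of acetonitrile, and the shift is +1.2 kcal/mol. In the class as counted, 1,540 steps, this change of medium moves the barrier by +1.6 kcal/mol in the median; +0.8 kcal/mol to +3.0 kcal/mol covers eight of ten steps; this step belongs to those counted and lies within that span. Should a further step of the class come up, to get the barrier in the conductor-like model of acetonitrile, add 1.6 kcal/mol to the one in the gas phase; the margin that goes with the estimate is 1.4 kcal/mol (so far does the span reach from its median); the margin is as wide as the shift scatters in the class and says nothing of a model's accuracy; the margin of this class is larger than half of its median shift (1.4 kcal/mol against 1.6 kcal/mol): in eight of ten counted steps the barrier shifts the same way, by +0.8 kcal/mol at one end and +3.0 kcal/mol at the other. With this step's own numbers the rule reads 13.5 kcal/mol plus 1.6 kcal/mol, or 15.1 kcal/mol, and the calculation in the conductor-like model of acetonitrile has 14.7 kcal/mol, and that leaves 0.4 kcal/mol, inside the margin; with nothing added the gap would be 1.2 kcal/mol.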